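The diene `CC1=CC=CC1` is a five-membered ring, and its labelled form `C[C:7]1=[CH:4][CH:8]=[CH:1]C1` tells where the groups sit. C7 carries a methyl group and is joined to the ring's methylene carbon; C1, at the other end of the diene, carries a hydrogen and is joined to the same methylene carbon. The inner carbons C4 and C8 each bear one hydrogen. The partner `C[CH:3]=[O:2]` is an aldehyde: C3 holds a methyl group and a hydrogen, and O2 is doubly bonded to C3.

Which bonds must change to reach `C[C@@:7]12C[C@@H:1]([CH:8]=[CH:4]1)[O:2][C@H:3]2C`? C7-C3 forms and C1-O2 forms. C4-C8 rises to a double bond. C7-C4 drops to a single bond, C8-C1 drops to a single bond, and C3-O2 drops to a single bond. In the product C7 has four carbon neighbours, and the methylene carbon bridges C7 and C1.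

What shape does the saddle point take? The reacting atoms form a ring of six atoms there, and the approach is endo. The saddle point and the minima on both sides were optimised at B3LYP-D3(BJ)/def2-SVP in the gas phase; every other level named below is a single point on those geometries.

How high is the climb at the geometry's own level? A word on conventions comes before any energy: what follows is electronic energy at B3LYP-D3(BJ)/def2-SVP in the gas phase wherever nothing else is named, with each barrier counted from the separated molecules. The calculation finds a barrier in electronic energy above the separated molecules at B3LYP-D3(BJ)/def2-SVP in the gas phase that comes to 17.9 kcal/mol. The product side comes with a reaction energy of -8.1 kcal/mol in electronic energy between the separate, relaxed molecules of the two sides at B3LYP-D3(BJ)/def2-SVP in the gas phase.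

What does the other basis set under the same functional name give? On the same geometries comes a barrier in electronic energy above the separated molecules at B3LYP-D3(BJ)/6-31G(d)//B3LYP-D3(BJ)/def2-SVP in the gas phase that comes to 17.1 kcal/mol. Against the geometry's own level, in electronic energy in the gas phase, the change from B3LYP-D3(BJ)/def2-SVP to B3LYP-D3(BJ)/6-31G(d)//B3LYP-D3(BJ)/def2-SVP moves the barrier, counted from the separated molecules, by 0.9 kcal/mol, which counts as about the same.

What comes out at the next level by name? Here the computed value is a barrier in electronic energy above the separated molecules at M06-2X/6-311+G(d,p)//B3LYP-D3(BJ)/def2-SVP in the gas phase that comes to 20.4 kcal/mol, beside a reaction energy of -11.1 kcal/mol in electronic energy between the separate, relaxed molecules of the two sides at M06-2X/6-311+G(d,p)//B3LYP-D3(BJ)/def2-SVP in the gas phase. As for the shift, in electronic energy in the gas phase, the change from B3LYP-D3(BJ)/def2-SVP to M06-2X/6-311+G(d,p)//B3LYP-D3(BJ)/def2-SVP raises the barrier, counted from the separated molecules, by 2.5 kcal/mol.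

Two levels then share one name and differ in basis set. With the first of them, in electronic energy in the gas phase, the change from B3LYP-D3(BJ)/def2-SVP to ωB97X-D/def2-SVP//B3LYP-D3(BJ)/def2-SVP raises the barrier, counted from the separated molecules, by 2.4 kcal/mol. With the second, in electronic energy in the gas phase, the change from B3LYP-D3(BJ)/def2-SVP to ωB97X-D/6-311+G(d,p)//B3LYP-D3(BJ)/def2-SVP raises the barrier, counted from the separated molecules, by 4.3 kcal/mol.

And the remaining level? On those geometries it has a barrier in electronic energy above the separated molecules at ωB97M-V/def2-TZVP//B3LYP-D3(BJ)/def2-SVP in the gas phase that comes to 21.3 kcal/mol, with a reaction energy of -10.9 kcal/mol in electronic energy between the separate, relaxed molecules of the two sides at ωB97M-V/def2-TZVP//B3LYP-D3(BJ)/def2-SVP in the gas phase. Set against the starting value, in electronic energy in the gas phase, the change from B3LYP-D3(BJ)/def2-SVP to ωB97M-V/def2-TZVP//B3LYP-D3(BJ)/def2-SVP raises the barrier, counted from the separated molecules, by 3.4 kcal/mol.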